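`CCC[CH2:9][CH2:1][N+:7](C)(C)[CH2-:5]`

Three bonds have to be made or broken here, H9-C5, H9-C9 and C1-N7, and you find them all in `CCC[CH2:9][CH2:1][N+:7](C)(C)[CH2-:5]>>C[N:7](C)[CH3:5].CCC[CH:9]=[CH2:1]`. As drawn, from left to right, this step is an alpha',beta elimination of a free ammonium ylide over five centres, the ylide carbon taking the beta hydrogen, giving an alkene and a tertiary amine. What does the reactant look like? In `CCC[CH2:9][CH2:1][N+:7](C)(C)[CH2-:5]` you see N7 with a formal positive charge, and it bears two methyl groups, the chain carbon C1 and C5, a methylene carbon with a formal negative charge. C1 is joined to C9, and C9 carries H9 and a propyl chain. Where does H9 go? It passes from C9 to C5: H9-C9 breaks and H9-C5 forms. C5 is now a methyl carbon. C1-N7 breaks as well, and you are left with `CN(C)C`, trimethylamine, with a neutral nitrogen. And the other product? C9-C1 rises to a double bond. That gives `[CH2:1]=[CH:9]CCC`, a terminal alkene with the propyl chain on C9. Every structure stays as optimised in the gas phase; a solvent model changes the energy alone; every barrier is taken from the reactant at its lowest located minimum; every barrier here is an electronic energy at B3LYP-D3(BJ)/def2-SVP. In the gas phase this step's barrier is 6.6 kcal/mol; in a conductor-like polarizable continuum model of toluene it is 10.5 kcal/mol; that makes a shift of +3.9 kcal/mol. With 35 steps of this class counted, eight of ten shifts lie from +2.4 kcal/mol to +4.3 kcal/mol, around a median of +3.4 kcal/mol; this step, itself counted, lies within that span. Should a further step of the class come up, the barrier in the gas phase plus 3.4 kcal/mol serves as the estimate of the one in the conductor-like model of toluene, plus or minus 1.0 kcal/mol (so far does the span reach from its median); the margin takes up the spread of the shift: how near a continuum model comes to a real solvent is another matter. Worked through for this step, 6.6 kcal/mol plus 3.4 kcal/mol equals 10.0 kcal/mol; the calculation in the conductor-like model of toluene gives 10.5 kcal/mol, and that leaves 0.5 kcal/mol, inside the margin; had nothing been added, 3.9 kcal/mol would lie between the two. With the geometries unchanged, a better level, ωB97M-V/def2-TZVP, gives this step a gas-phase barrier of 16.6 kcal/mol.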